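Structures first. I have `C/[CH:2]=[CH:3]\[C:9](C)=[N:5]\C` and `C/[CH:2]=[C:3](O)\[C:9](C)=[N:5]\C`. The imine nitrogen N5 carries a methyl group. C9 carries a methyl group as well. C2, at the far end of the chain, carries one too. The bond to form is C2-N5, and it closes a four-membered ring of N5, C2, C3 and C9. C9-N5 drops to a single bond, C3-C2 drops to a single bond, and the bond between C3 and C9 rises to a double bond.

The one change sits on C3: hydrogen in one member, hydroxy in the other. C3 makes no new bond and breaks none. It stands next to C2, the atom that takes up the new bond, and next to C9.

What would the hydroxy group do? The forecaster mistakenly reasoned that the oxygen lone pair would push density along the chain toward N5; the hydroxy group is in fact cross-conjugated with the imine and pushes density onto C2. On the forecaster's premise, the supposed push toward N5 should stabilize the open form. The forecaster pictured a weak contact between the hydroxyl hydrogen and N5 as well, and that contact would lower the reference point. In the forecaster's view the group would delocalize less well in the twisted transition state. The forecaster concluded that the hydroxy member would have more to lose than to gain on the way up. It expected the hydrogen member to have the lower barrier. The forecaster guessed a size for the gap as well.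

Before any number, my convention: barriers are counted from the minimum at the reactant end of the path; unless something else is named they are given in electronic energy, in the gas phase, at ωB97M-V/def2-TZVP//B3LYP-D3(BJ)/def2-SVP. The blind forecast that the hydrogen member would have the lower barrier holds: the barrier in electronic energy above the minimum at the reactant end of the path at ωB97M-V/def2-TZVP//B3LYP-D3(BJ)/def2-SVP in the gas phase for the hydrogen member, 46.2 kcal/mol, is lower than that for the hydroxy member, 48.1 kcal/mol. On the size of the gap, the blind forecast of 3.0 kcal/mol for the gap by which the hydrogen member would lie below the other, both barriers taken in electronic energy above the minimum at the reactant end of the path at ωB97M-V/def2-TZVP//B3LYP-D3(BJ)/def2-SVP in the gas phase, came out 1.1 kcal/mol too large, which counts as a hit. Going from hydrogen to hydroxy at C3, the barrier in electronic energy above the minimum at the reactant end of the path at ωB97M-V/def2-TZVP//B3LYP-D3(BJ)/def2-SVP in the gas phase of the hydroxy member lies 1.9 kcal/mol above that of the hydrogen member.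

Now the transition states. The bond to ask about is C2-N5. Its carbon C2 is bonded to C3. I need one convention here: the bond orders are of Wiberg's kind, in the IAO basis, at B3LYP-D3(BJ)/def2-SVP. The two members are about the same in the C2-N5 distance and the share of its change in bond order that C2-N5 has made, all at the transition state.

Where does each saddle point sit on the path? The transition state is central in both members.

Next, the far end of the step. The reaction energy in electronic energy between the minima at the two ends of the path at ωB97M-V/def2-TZVP//B3LYP-D3(BJ)/def2-SVP in the gas phase for the hydrogen member, 13.1 kcal/mol, and that for the hydroxy member, 13.7 kcal/mol, are about the same.

How do the barriers look with the method used for the geometries? I take each member in turn. The hydrogen member has a barrier of 45.9 kcal/mol in electronic energy above the minimum at the reactant end of the path at B3LYP-D3(BJ)/def2-SVP in the gas phase for the hydrogen member. The hydroxy member has a barrier of 46.4 kcal/mol in electronic energy above the minimum at the reactant end of the path at B3LYP-D3(BJ)/def2-SVP in the gas phase for the hydroxy member.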